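I start at the reactant end, with every bond still as drawn. The molecule is `C[C@H]1CCO1`, a four-membered ring of three carbons and one oxygen, with a methyl group on the stereocentre next to the oxygen. With labels it is `C[C@H]1C[CH2:8][O:1]1`. The atom that matters is C8, the ring methylene carbon bonded to O1. It carries two hydrogens, H8a and H8b.

Now the product side. I read `C[C@H]1C[C-:8]=[O+:1]1` and `[H][H]`. C8 has given up both hydrogens. In the drawing it bears a formal negative charge and O1 a formal positive one. The two hydrogens leave as one molecule.

I list the changes. C8-H8a breaks. C8-H8b breaks. H8a-H8b forms. C8-O1 rises to a double bond in the drawing. Both hydrogens come off the same carbon, so C8, H8a and H8b make a three-membered ring at the saddle point, and the bond to O1 lies outside that ring.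

My questions are these. Where on the path does the transition state lie? How high is it? How does each of the three bonds around the hydrogens stand at either end of the stretch?

I need conventions before I look at anything. On the bonds, by bond order is meant the Wiberg bond order in the IAO basis, by charge the IAO charge. On the energies, what follows is electronic energy at B3LYP-D3(BJ)/def2-SVP in the gas phase wherever nothing else is named, with each barrier counted from the minimum at the reactant end of the path.

I go to the start of the stretch and look at the two hydrogens on C8 and the gap between them. The calculation finds that at 2% of the stretch of the path in which the bonds change the electronic energy at B3LYP-D3(BJ)/def2-SVP in the gas phase is 55.5 kcal/mol above the minimum at the reactant end of the path, with H8a-H8b at 1.49 Å (bond order 0.01), C8-H8a at 1.49 Å (0.83), C8-H8b at 1.09 Å (0.92).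

Next I want the overall shape of the change. In the calculation, along the path the bonds change in one stage.

Then the saddle point. Where is it? On the computed path, the transition state comes at 39% of the stretch of the path in which the bonds change. Measured on the bonds themselves, judged by how far the bond changes have come, the transition state is early.

How do the bonds of H8b stand there? I find that C8-H8b and H8a-H8b are about equally far along at the transition state.

I also want the midpoint of each bond. For the two bonds to carbon, C8-H8a is half changed at 41% of the stretch of the path in which the bonds change, and C8-H8b is half changed at 46% of that stretch. For the bond between the hydrogens, H8a-H8b is half changed at 47% of that stretch.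

Now the height. The path's own level yields an 86.6 kcal/mol barrier in electronic energy above the minimum at the reactant end of the path at B3LYP-D3(BJ)/def2-SVP in the gas phase. A single-point energy on the same geometries gives a 90.6 kcal/mol barrier in electronic energy above the minimum at the reactant end of the path at ωB97M-V/def2-TZVP//B3LYP-D3(BJ)/def2-SVP in the gas phase.

I finish at the product end. What I look at there is the distance of each hydrogen from C8 and the length of the hydrogen molecule. The computed path shows that at 98% of the stretch of the path in which the bonds change the electronic energy at B3LYP-D3(BJ)/def2-SVP in the gas phase is 76.0 kcal/mol above the minimum at the reactant end of the path, with H8a-H8b at 0.77 Å (bond order 0.92), C8-H8a at 2.66 Å (0.06), C8-H8b at 2.03 Å (0.07).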